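Exam question: follow the reaction `CCC(=O)/[C:4](=[CH:6]\COC[CH:8]=[CH2:9])[CH:3]=[CH2:5]>>CCC(=O)[C:4]1=[CH:3][CH2:5][CH2:9][C@@H:8]2COC[C@H:6]21` along its path, state how high its barrier is, and say where its transition state lies.

Answer: Two new bonds have to be made, C6-C8 and C5-C9, and no bond has to be broken outright. C6-C4 drops to a single bond, C3-C5 drops to a single bond, and C8-C9 drops to a single bond. C4-C3 rises to a double bond.

The labels show where these atoms stand in the reactant. C5 is a terminal methylene carbon, joined by a double bond to C3. C3 is bonded to C4, and C4 carries a double bond to C6. C4 also bears the ethyl ketone group. C6 is tied through a methylene, the ether oxygen and another methylene to C8, and C8 holds the double bond to the terminal carbon C9.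

The product `CCC(=O)C1=CCC[C@@H]2COC[C@@H]12` is bicyclic: a six-membered ring of carbon atoms shares a bond with a five-membered ring that holds the ether oxygen, and the ethyl ketone group sits on the double bond of the carbon ring.

As drawn, from left to right, this step is an intramolecular Diels-Alder reaction.

Now the path itself. Unless the sentence names something else, read every energy as electronic energy at B3LYP-D3(BJ)/def2-SVP in the gas phase and every barrier as measured from the minimum at the reactant end of the path. By bond order is meant the Wiberg bond order in the IAO basis, by charge the IAO charge.

The atoms to watch are C6 and C8 in one pair, C5 and C9 in the other. In the calculation, 27% into the stretch of the path in which the bonds change, the electronic energy at B3LYP-D3(BJ)/def2-SVP in the gas phase stands at 12.5 kcal/mol above the minimum at the reactant end of the path; C6-C8 is 2.39 Å long (bond order 0.14), C5-C9 is 2.63 Å long (0.11).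

Where on the path does the transition state lie? The transition state is reached at 48% of the stretch of the path in which the bonds change.

How far have the bond changes come there? Judged by how far the bond changes have come at the transition state, 34% on average (under 40% early, over 60% late), the transition state is early; the per cent of the stretch says where it lies on the way, which is another measure. Along the path the bonds change in one stage. The two rings meet at C6-C8, and at the saddle point the ring fusion is trans.

How high is the transition state? The calculation finds a 16.1 kcal/mol barrier at B3LYP-D3(BJ)/def2-SVP in the gas phase, in electronic energy, above the minimum at the reactant end of the path. The companion figure is a 21.3 kcal/mol barrier at ωB97M-V/def2-TZVP//B3LYP-D3(BJ)/def2-SVP in the gas phase, in electronic energy, above the minimum at the reactant end of the path.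

What does the calculation show for C6-C8 and C5-C9 beyond the saddle point? 74% into the stretch of the path in which the bonds change, the electronic energy at B3LYP-D3(BJ)/def2-SVP in the gas phase stands at 1.4 kcal/mol above the minimum at the reactant end of the path; C6-C8 is 1.85 Å long (bond order 0.76), C5-C9 is 2.05 Å long (0.75).

From the point at 74% of that stretch the energy has 43.2 kcal/mol yet to fall to the minimum at the product end of the path. The step has a -41.8 kcal/mol reaction energy at B3LYP-D3(BJ)/def2-SVP in the gas phase, in electronic energy, between the minima at the two ends of the path.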